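Three bonds are made or broken in `C[C:1]1=[CH:9][CH2:3][C:11](c2c(F)c(F)c(F)c(F)c2F)=[CH:5][CH2:7]1>>C[c:1]1[cH:9][cH:3][c:11](-c2c(F)c(F)c(F)c(F)c2F)[cH:5][cH:7]1.[H][H]`: H3-H7 forms, while H3-C3 and C7-H7 break. The ring of the reactant has six members. The methyl group stands on C1 and the pentafluorophenyl group on C11. C3 and C7 are the ring carbons that carry two hydrogens each, and each gives up one of them, H3 from C3 and H7 from C7. Among the ring bonds, C3-C9 and C1-C7 gain double-bond character, and the ring ends as the arene of the product. The step drawn here, read from left to right, is a loss of dihydrogen from a cyclohexa-1,4-diene to an arene.

How high is the saddle point between these structures? Once that height has a number, what other numbers can be called the barrier of the same saddle point? What becomes of the number when the kind of energy, the level or the medium is exchanged?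

One convention comes first: energies are given in electronic energy at ωB97M-V/def2-TZVP//B3LYP-D3(BJ)/def2-SVP in the gas phase, unless something else is named, and a barrier is counted from the minimum at the reactant end of the path. The calculation places the saddle point at a 50.6 kcal/mol barrier in electronic energy above the minimum at the reactant end of the path at ωB97M-V/def2-TZVP//B3LYP-D3(BJ)/def2-SVP in the gas phase.

Now the kind of energy, starting from that bare electronic figure. With zero-point energy included, the step has a 46.1 kcal/mol barrier in electronic energy with zero-point energy above the minimum at the reactant end of the path at ωB97M-V/def2-TZVP//B3LYP-D3(BJ)/def2-SVP in the gas phase. As enthalpy, the same saddle point shows a 45.6 kcal/mol barrier in enthalpy above the minimum at the reactant end of the path at ωB97M-V/def2-TZVP//B3LYP-D3(BJ)/def2-SVP in the gas phase. Free energy brings a 46.8 kcal/mol barrier in free energy (harmonic, 1 atm) above the minimum at the reactant end of the path at ωB97M-V/def2-TZVP//B3LYP-D3(BJ)/def2-SVP in the gas phase. The other standard state brings a 46.8 kcal/mol barrier in free energy (harmonic, 1 M) above the minimum at the reactant end of the path at ωB97M-V/def2-TZVP//B3LYP-D3(BJ)/def2-SVP in the gas phase. The treatment of low modes after Grimme gives each vibration an entropy between that of a harmonic oscillator and that of a free rotor, the softer the vibration the closer to the rotor, and it leaves zero-point energy and enthalpy harmonic. Treated that way, the saddle point shows a 46.5 kcal/mol barrier in free energy (low modes after Grimme, 1 atm) above the minimum at the reactant end of the path at ωB97M-V/def2-TZVP//B3LYP-D3(BJ)/def2-SVP in the gas phase. With the other standard state, the step has a 46.5 kcal/mol barrier in free energy (low modes after Grimme, 1 M) above the minimum at the reactant end of the path at ωB97M-V/def2-TZVP//B3LYP-D3(BJ)/def2-SVP in the gas phase.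

What do other levels make of the same structures? On the geometries optimised at B3LYP-D3(BJ)/def2-SVP, the saddle point's and those of the minima on both sides, the barrier in electronic energy above the minimum at the reactant end of the path in the gas phase comes to 46.3 kcal/mol at B3LYP-D3(BJ)/def2-SVP, 51.3 kcal/mol at B3LYP/6-31G(d), 52.2 kcal/mol at M06-2X/6-31G(d), 52.5 kcal/mol at ωB97X-D/6-311+G(d,p) and 50.6 kcal/mol at ωB97M-V/def2-TZVP. Three of these levels can also be read as shifts. Set against B3LYP-D3(BJ)/def2-SVP, B3LYP/6-31G(d)//B3LYP-D3(BJ)/def2-SVP raises the barrier, counted from the minimum at the reactant end of the path, by 5.0 kcal/mol, both in electronic energy in the gas phase. In the same way, set against B3LYP-D3(BJ)/def2-SVP, M06-2X/6-31G(d)//B3LYP-D3(BJ)/def2-SVP raises the barrier, counted from the minimum at the reactant end of the path, by 5.9 kcal/mol, both in electronic energy in the gas phase. Likewise, set against B3LYP-D3(BJ)/def2-SVP, ωB97X-D/6-311+G(d,p)//B3LYP-D3(BJ)/def2-SVP raises the barrier, counted from the minimum at the reactant end of the path, by 6.2 kcal/mol, both in electronic energy in the gas phase.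

Last comes the medium, for two solvents in two models each. With the first solvent, going from the gas phase to a conductor-like polarizable continuum model of acetonitrile at B3LYP-D3(BJ)/def2-SVP, in electronic energy, moves the barrier, counted from the minimum at the reactant end of the path, by 0.3 kcal/mol, which counts as about the same. For the other model of that solvent, going from the gas phase to the SMD (solvation model based on density) continuum model of acetonitrile at B3LYP-D3(BJ)/def2-SVP, in electronic energy, moves the barrier, counted from the minimum at the reactant end of the path, by 0.0 kcal/mol, which counts as about the same. Turning to the second solvent, going from the gas phase to a conductor-like polarizable continuum model of toluene at B3LYP-D3(BJ)/def2-SVP, in electronic energy, moves the barrier, counted from the minimum at the reactant end of the path, by 0.1 kcal/mol, which counts as about the same. With its other model, going from the gas phase to the SMD (solvation model based on density) continuum model of toluene at B3LYP-D3(BJ)/def2-SVP, in electronic energy, moves the barrier, counted from the minimum at the reactant end of the path, by 0.1 kcal/mol, which counts as about the same.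

Where does the step lead, once the arene and dihydrogen stand apart? The step has a 1.5 kcal/mol reaction energy in electronic energy between the minima at the two ends of the path at ωB97M-V/def2-TZVP//B3LYP-D3(BJ)/def2-SVP in the gas phase. The path shows a -1.7 kcal/mol reaction energy in electronic energy between the minima at the two ends of the path at B3LYP-D3(BJ)/def2-SVP in the gas phase.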